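Notes to self on this step: `FC(F)(F)[C:4]([CH:6]=[CH2:5])=[CH2:3].Brc1ccc(C[CH:1]=[O:2])cc1>>FC(F)(F)[C:4]1=[CH:6][CH2:5][C@H:1](Cc2ccc(Br)cc2)[O:2][CH2:3]1`.

The forecaster's first thought on seeing these structures was that the electronic match would be poor.

As drawn, from left to right, this step is a hetero-Diels-Alder reaction of a diene with a heterodienophile.

Partner A is `[CH2:5]=[CH:6][C:4](=[CH2:3])C(F)(F)F`, which bears C3, C4, C5 and C6, and partner B is `[O:2]=[CH:1]Cc1ccc(Br)cc1`, which bears C1 and O2.

Reading the drawing before anything else. The trifluoromethyl group sits on C4, an internal carbon of the diene. C3 and C5 are the two methylene ends, and C6 is the other internal carbon, with one hydrogen. In partner B, C1 is the aldehyde carbon and O2 its oxygen, and C1 also bears a methylene that links it to a bromophenyl ring. Two bonds form: C5-C1 and C3-O2. That joins the ends of the diene across the carbonyl, so a ring of six atoms closes: C1, O2, C3, C4, C6 and C5. In the drawn product C6-C4 rises to a double bond. C5-C6 and C4-C3 each drop to a single bond, and C1-O2 drops to a single bond as well.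

Now the reasoning from the structures alone. The forecaster reasoned that a simple aldehyde should be a weak dienophile. It thought that the trifluoromethyl group would pull electron density out of the diene. It argued that this pull would cost the diene nucleophilicity toward C1 and would still leave it a poor acceptor toward O2. The forecaster concluded that neither partner would be activated. It reasoned that no acid would be there to polarize the carbonyl. The forecaster judged the barrier from this poor match.

For the lengths, the forecaster reasoned that C1 would be the electrophilic site. It expected C5, the end remote from the trifluoromethyl group, to be the more electron-rich terminus. C5-C1 should then be the more advanced bond. C3-O2 should trail it, since oxygen would be the weaker nucleophile and C3 would be deactivated by the adjacent trifluoromethyl group. Both forming bonds should still be quite long at the saddle point, and the diene should be only partly flattened, so the forecaster concluded that the transition state would be central.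

Now the calculation. Unless something else is named, an energy here is an electronic energy at ωB97M-V/def2-TZVP on geometries from B3LYP-D3(BJ)/def2-SVP in the gas phase and a barrier is counted from the separated molecules.

How high is the climb? One figure for it is a barrier of 16.9 kcal/mol in electronic energy above the separated molecules at B3LYP-D3(BJ)/def2-SVP in the gas phase. The other figure is a barrier of 22.6 kcal/mol in electronic energy above the separated molecules at ωB97M-V/def2-TZVP//B3LYP-D3(BJ)/def2-SVP in the gas phase. The blind forecast of 29.0 kcal/mol for the barrier in electronic energy above the separated molecules at ωB97M-V/def2-TZVP//B3LYP-D3(BJ)/def2-SVP in the gas phase turned out 6.4 kcal/mol too high.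

Across the whole step, the calculation has a -31.4 kcal/mol reaction energy in electronic energy between the separate, relaxed molecules of the two sides at ωB97M-V/def2-TZVP//B3LYP-D3(BJ)/def2-SVP in the gas phase.

What does it cost to reshape the two partners? Here the electronic distortion energy of partner A at B3LYP-D3(BJ)/def2-SVP in the gas phase, 25.2 kcal/mol, is larger than that of partner B, 13.5 kcal/mol. Against that cost stands an electronic interaction energy of -21.7 kcal/mol between the two distorted partners at the transition state at B3LYP-D3(BJ)/def2-SVP in the gas phase.

On to the geometry of the saddle point. The calculated transition state is exo, with the reacting atoms in a ring of six. The path runs in one stage. The optimised structure has a C5-C1 distance of 2.09 Å at the transition state. The forecast of 2.10 Å for C5-C1 turned out 0.01 Å too long, which counts as a hit. The carbon-oxygen contact comes in with a C3-O2 distance of 1.99 Å. On this one, the forecast of 2.32 Å for C3-O2 turned out 0.33 Å too long. For scale, the path ends with a C5-C1 distance of 1.53 Å at the product end of the path and a C3-O2 distance of 1.41 Å.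

Which way does charge move? By bond order is meant the Wiberg bond order in the IAO basis, by charge the IAO charge, at B3LYP-D3(BJ)/def2-SVP. On the orbitals, the gap from the HOMO of partner B to the LUMO of partner A at B3LYP-D3(BJ)/def2-SVP, 5.1 eV, is smaller than the gap from the HOMO of partner A to the LUMO of partner B at B3LYP-D3(BJ)/def2-SVP, 6.2 eV. In the computed structure, partner A has given up 0.16 e of charge at the transition state, and partner B has taken up 0.16 e of charge at the transition state.

Back to the bonds, and how far each has come. The two new ones show C5-C1 with a bond order of 0.44 at the transition state and C3-O2 with a bond order of 0.38. The carbon chain of the diene has C6-C4 with a bond order of 1.37, C5-C6 with a bond order of 1.45 and C4-C3 with a bond order of 1.43. The carbonyl stands as C1-O2 with a bond order of 1.45. As progress, C5-C1 has made 45% of its change in bond order, and C3-O2 has made 38% of its change in bond order. On average the two forming bonds stand at 41% of their change in bond order. The blind forecast that the transition state would be central holds: the transition state is central.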